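For the bonds to make and break, look at `C1CC1[N+:3](=[CH2:4])[O-:7].COC(OC)[C:5]#[CH:9]>>COC(OC)[C:5]1=[CH:9][CH2:4][N:3](C2CC2)[O:7]1`. C4-C9 forms and O7-C5 forms, two new bonds, and no bond breaks outright. C4-N3 drops to a single bond. C9-C5 is a triple bond on the left and a double bond on the right. On the left, C4 is a methylene end, N3 carries the cyclopropyl group and the positive charge, and O7 carries the negative charge. In the other molecule, C9 is the end that carries hydrogen and C5 carries the dimethoxymethyl group. Read across, C4, N3, O7, C5 and C9 end up as a ring of five atoms in the product, with the cyclopropyl group still on N3 and the dimethoxymethyl group still on C5. The step drawn here, read from left to right, is a 1,3-dipolar cycloaddition of a nitrone to an alkyne.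

The saddle point and the minima on both sides were optimised at B3LYP-D3(BJ)/def2-SVP in the gas phase, and at the saddle point the reacting atoms form a ring of five atoms. Every other level here is a single point on those same structures. A chemist who picks a barrier out of a paper has two plain questions. How much does the number change when only the level changes? And how high is the barrier at each level? The setting, unless another is named: electronic energy, B3LYP-D3(BJ)/def2-SVP, the gas phase, with a barrier measured from the separated molecules.

Take the changes first, starting with the two levels that share a name with the geometry's own. From B3LYP-D3(BJ)/def2-SVP to B3LYP/6-31G(d)//B3LYP-D3(BJ)/def2-SVP the barrier, counted from the separated molecules, rises by 7.1 kcal/mol; both barriers are in electronic energy in the gas phase. With the basis set changed alone, from B3LYP-D3(BJ)/def2-SVP to B3LYP-D3(BJ)/def2-TZVP//B3LYP-D3(BJ)/def2-SVP the barrier, counted from the separated molecules, rises by 5.5 kcal/mol; both barriers are in electronic energy in the gas phase. Now a new name on the same basis set: from B3LYP-D3(BJ)/def2-SVP to PBE0-D3(BJ)/def2-SVP//B3LYP-D3(BJ)/def2-SVP the barrier, counted from the separated molecules, falls by 1.4 kcal/mol; both barriers are in electronic energy in the gas phase. The remaining two levels change both name and basis set. From B3LYP-D3(BJ)/def2-SVP to M06-2X/6-311+G(d,p)//B3LYP-D3(BJ)/def2-SVP the barrier, counted from the separated molecules, rises by 5.6 kcal/mol; both barriers are in electronic energy in the gas phase. Last, from B3LYP-D3(BJ)/def2-SVP to ωB97X-D/def2-TZVP//B3LYP-D3(BJ)/def2-SVP the barrier, counted from the separated molecules, rises by 7.9 kcal/mol; both barriers are in electronic energy in the gas phase.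

With those changes in hand, the height itself comes next, level by level in the same order, with the geometry's own level at the head. The calculation gives a barrier of 4.5 kcal/mol at B3LYP-D3(BJ)/def2-SVP in the gas phase, in electronic energy, above the separated molecules. Next stands a barrier of 11.6 kcal/mol at B3LYP/6-31G(d)//B3LYP-D3(BJ)/def2-SVP in the gas phase, in electronic energy, above the separated molecules. The change of basis set alone brings a barrier of 10.0 kcal/mol at B3LYP-D3(BJ)/def2-TZVP//B3LYP-D3(BJ)/def2-SVP in the gas phase, in electronic energy, above the separated molecules. The new name on the same basis set carries a barrier of 3.1 kcal/mol at PBE0-D3(BJ)/def2-SVP//B3LYP-D3(BJ)/def2-SVP in the gas phase, in electronic energy, above the separated molecules. One of the remaining pair shows a barrier of 10.1 kcal/mol at M06-2X/6-311+G(d,p)//B3LYP-D3(BJ)/def2-SVP in the gas phase, in electronic energy, above the separated molecules. The other shows a barrier of 12.4 kcal/mol at ωB97X-D/def2-TZVP//B3LYP-D3(BJ)/def2-SVP in the gas phase, in electronic energy, above the separated molecules.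

What about the other end of the step? How much energy comes out between the two sides of the drawing? Read from left to right, the step comes out at a -52.2 kcal/mol reaction energy at B3LYP-D3(BJ)/def2-SVP in the gas phase, in electronic energy, between the separate, relaxed molecules of the two sides. Then come a -48.0 kcal/mol reaction energy at B3LYP/6-31G(d)//B3LYP-D3(BJ)/def2-SVP in the gas phase, in electronic energy, between the separate, relaxed molecules of the two sides and a -44.9 kcal/mol reaction energy at B3LYP-D3(BJ)/def2-TZVP//B3LYP-D3(BJ)/def2-SVP in the gas phase, in electronic energy, between the separate, relaxed molecules of the two sides. Beside them stand a -59.8 kcal/mol reaction energy at PBE0-D3(BJ)/def2-SVP//B3LYP-D3(BJ)/def2-SVP in the gas phase, in electronic energy, between the separate, relaxed molecules of the two sides and a -51.1 kcal/mol reaction energy at M06-2X/6-311+G(d,p)//B3LYP-D3(BJ)/def2-SVP in the gas phase, in electronic energy, between the separate, relaxed molecules of the two sides. The last level gives a -50.8 kcal/mol reaction energy at ωB97X-D/def2-TZVP//B3LYP-D3(BJ)/def2-SVP in the gas phase, in electronic energy, between the separate, relaxed molecules of the two sides.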